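`F[B-:6](F)([CH2:9][CH:2]=[CH2:3])[N+:5](Cc1cccc(Cl)c1)=[CH2:8]`

Notes to self, on a ring of six atoms: B6, C9, C2, C3, C8, N5, closed by the bond between B6 and N5. The whole step runs around this ring, drawn here: `F[B-:6](F)([CH2:9][CH:2]=[CH2:3])[N+:5](Cc1cccc(Cl)c1)=[CH2:8]>>F[B:6](F)[N:5](Cc1cccc(Cl)c1)[CH2:8][CH2:3][CH:2]=[CH2:9]`. As drawn, from left to right, this step is a transfer of the allyl group from boron to the imine carbon within the adduct of an allylborane with an imine, over a ring of six, giving an aminoborane.

Reading the left side: B6 holds two fluorines and the allyl chain through C9, N5 holds the chlorobenzyl group, and C8 is a methylene end doubly bonded to N5. B6 has a formal minus charge, N5 a formal plus charge. The right side has neither charge. Around the ring, C3-C8 forms and C9-B6 breaks. C3-C2 drops to a single bond, C2-C9 rises to a double bond, and N5-C8 drops to a single bond. The optimised transition state has the ring as a chair.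

So, what is the barrier of this one saddle point? How far does its number move with the kind of energy, with the level, with the medium?

Energies are given in electronic energy at ωB97M-V/def2-TZVP//B3LYP-D3(BJ)/def2-SVP in the gas phase and a barrier is counted from the reactant at its lowest located minimum, unless something else is named. For this step the calculation finds a barrier of 9.5 kcal/mol above the reactant at its lowest located minimum, in electronic energy at ωB97M-V/def2-TZVP//B3LYP-D3(BJ)/def2-SVP in the gas phase.

Now the kinds of energy, one at a time. Zero-point energy comes in next, and the step has a barrier of 10.0 kcal/mol above the reactant at its lowest located minimum, in electronic energy with zero-point energy at ωB97M-V/def2-TZVP//B3LYP-D3(BJ)/def2-SVP in the gas phase. In enthalpy the step shows a barrier of 9.2 kcal/mol above the reactant at its lowest located minimum, in enthalpy at ωB97M-V/def2-TZVP//B3LYP-D3(BJ)/def2-SVP in the gas phase.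

The free energy of activation is the free-energy difference between the transition state and the reactant, the quantity that enters the rate constant in transition-state theory.

Here the step has a barrier of 11.1 kcal/mol above the reactant at its lowest located minimum, in free energy (harmonic, 1 atm) at ωB97M-V/def2-TZVP//B3LYP-D3(BJ)/def2-SVP in the gas phase. The other standard state gives a barrier of 11.1 kcal/mol above the reactant at its lowest located minimum, in free energy (harmonic, 1 M) at ωB97M-V/def2-TZVP//B3LYP-D3(BJ)/def2-SVP in the gas phase. Treating the low modes differently gives a barrier of 10.9 kcal/mol above the reactant at its lowest located minimum, in free energy (low modes after Grimme, 1 atm) at ωB97M-V/def2-TZVP//B3LYP-D3(BJ)/def2-SVP in the gas phase. With that treatment and the other standard state, the step has a barrier of 10.9 kcal/mol above the reactant at its lowest located minimum, in free energy (low modes after Grimme, 1 M) at ωB97M-V/def2-TZVP//B3LYP-D3(BJ)/def2-SVP in the gas phase.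

Next, the same geometries at other levels: the barrier in electronic energy above the reactant at its lowest located minimum in the gas phase, always with the saddle point and the minima on both sides as optimised at B3LYP-D3(BJ)/def2-SVP, comes to 5.9 kcal/mol at B3LYP-D3(BJ)/def2-SVP, 4.6 kcal/mol at B3LYP-D3(BJ)/6-31G(d), 4.5 kcal/mol at PBE0-D3(BJ)/def2-TZVP, 8.6 kcal/mol at ωB97X-D/def2-TZVP and 9.5 kcal/mol at ωB97M-V/def2-TZVP. Now each shift in turn. To begin, set against B3LYP-D3(BJ)/def2-SVP, B3LYP-D3(BJ)/6-31G(d)//B3LYP-D3(BJ)/def2-SVP lowers the barrier, counted from the reactant at its lowest located minimum, by 1.3 kcal/mol; both barriers are in electronic energy in the gas phase. Then, set against B3LYP-D3(BJ)/def2-SVP, PBE0-D3(BJ)/def2-TZVP//B3LYP-D3(BJ)/def2-SVP lowers the barrier, counted from the reactant at its lowest located minimum, by 1.4 kcal/mol; both barriers are in electronic energy in the gas phase. Third, set against B3LYP-D3(BJ)/def2-SVP, ωB97X-D/def2-TZVP//B3LYP-D3(BJ)/def2-SVP raises the barrier, counted from the reactant at its lowest located minimum, by 2.7 kcal/mol; both barriers are in electronic energy in the gas phase.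

What about a medium around the molecule? Take one solvent with two models. Here the barrier, counted from the reactant at its lowest located minimum, rises by 1.4 kcal/mol on the way from the gas phase into a conductor-like polarizable continuum model of toluene, at B3LYP-D3(BJ)/def2-SVP, in electronic energy. With the second model, the barrier, counted from the reactant at its lowest located minimum, rises by 1.1 kcal/mol on the way from the gas phase into the SMD (solvation model based on density) continuum model of toluene, at B3LYP-D3(BJ)/def2-SVP, in electronic energy. The other solvent also comes with two models. In the one case, the barrier, counted from the reactant at its lowest located minimum, rises by 2.5 kcal/mol on the way from the gas phase into a conductor-like polarizable continuum model of acetonitrile, at B3LYP-D3(BJ)/def2-SVP, in electronic energy. In the other, the barrier, counted from the reactant at its lowest located minimum, rises by 2.6 kcal/mol on the way from the gas phase into the SMD (solvation model based on density) continuum model of acetonitrile, at B3LYP-D3(BJ)/def2-SVP, in electronic energy.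

Where does the step lead? It ends at the aminoborane `C=CCCN(Cc1cccc(Cl)c1)B(F)F`.

The step has a -24.4 kcal/mol reaction energy between the minima at the two ends of the path, in electronic energy at B3LYP-D3(BJ)/def2-SVP in the gas phase. It also has a -25.0 kcal/mol reaction energy between the minima at the two ends of the path, in electronic energy at ωB97M-V/def2-TZVP//B3LYP-D3(BJ)/def2-SVP in the gas phase.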